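Two bonds have to be settled in `CC(=O)OC[C:4](=O)[O:5]/[CH:1]=[CH:9]\[CH:6]=[N:8]\C>>CC(=O)OC[C:4](=O)[N:8](C)/[CH:6]=[CH:9]\[CH:1]=[O:5]`: N8-C4 forms and O5-C4 breaks. The step drawn here, read from left to right, is a 1,5-shift of an acyl group from oxygen to nitrogen.

Notes for later, reading the reactant along its chain. C4 is a carbonyl carbon: it holds its own doubly bonded oxygen, a methylene carbon and O5. That methylene carbon carries an acetoxy group, which stays untouched on both sides of the arrow. O5 links C4 to C1, and the reactant is an enol ester at that end. C1 bears one hydrogen and is doubly bonded to C9. C9 bears one hydrogen and is singly bonded to C6. C6 bears one hydrogen and is doubly bonded to N8, an imine nitrogen that carries a methyl group. Across the double bond between C1 and C9, O5 and C6 stand cis as drawn; across the double bond between C6 and N8, C9 and the methyl group stand trans. The reactant is one open chain, O5, C1, C9, C6, N8, with the acyl group at one end and the methyl group at the other.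

The chain between those ends rearranges its double bonds. C1-O5 rises to a double bond, C9-C1 drops to a single bond, C6-C9 rises to a double bond and N8-C6 drops to a single bond. New in the product: N8 is an amide nitrogen bearing C4, the methyl group and C6, and C1 is an aldehyde carbon bearing O5 and one hydrogen. Across the new double bond between C6 and C9, N8 and C1 stand cis as drawn.

On geometries from B3LYP-D3(BJ)/def2-SVP throughout: electronic energies in the gas phase, with barriers from the reactant at its lowest located minimum. This step's barrier is 10.6 kcal/mol at B3LYP-D3(BJ)/def2-SVP and 14.1 kcal/mol at ωB97M-V/def2-TZVP: it moves by +3.5 kcal/mol. In its class, 106 steps computed alike, the same change comes to +2.3 kcal/mol in the median and to between +1.3 kcal/mol and +3.1 kcal/mol in eight of ten: this step lies over the upper end of that span. The barrier at B3LYP-D3(BJ)/def2-SVP with the class's median added came within 1.0 kcal/mol of the barrier at ωB97M-V/def2-TZVP in eight of ten or more of these steps: allow for as much on a next step of the class. This step's own sum, 12.9 kcal/mol, misses its barrier at ωB97M-V/def2-TZVP by 1.2 kcal/mol: more than the allowance; without the median added the miss is 3.5 kcal/mol; this step is itself among the 106 steps counted.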